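What the forecaster had in hand was the pair of drawn structures, the list of changing bonds, the level and the medium; what it lacked was any number from the calculation. The reaction is `[Cl-:1].FC(F)(F)[CH2:8][Br:7]>>FC(F)(F)[CH2:8][Cl:1].[Br-:7]`. A chloride ion meets a bromide whose reacting methylene carbon, C8, carries two hydrogens, Br7 and a trifluoromethyl group. The Cl1-C8 bond forms and the C8-Br7 bond breaks. For the naming used below, partner A is `[Cl-:1]`, which bears Cl1, and partner B is `FC(F)(F)[CH2:8][Br:7]`, which bears Br7 and C8.

The forecaster pictured a back-side displacement at C8. It reasoned that the trifluoromethyl group, standing directly on that carbon, would matter through its pull on electrons and through the partial negative charges of its fluorines. The forecaster argued that these fluorines would repel both the incoming chloride and the departing bromide, and that the group could not stabilise positive character on C8 at the transition state. The barrier was therefore expected to lie above that of a simple primary alkyl bromide with chloride. The forecaster thought that chloride would be the better solvated of the two halide ions, so that the separated reactants should sit low and the barrier should go up further. On geometry, the forecaster assumed that the exchange would be close to thermoneutral, so the transition state should be balanced in bond order between its two ends. Bromine being the larger atom, the breaking bond was expected to be the longer of the two at the saddle point, with both stretched beyond ordinary single bonds.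

The computed path can now be taken up item by item, geometry to begin with. On its outline, the path has a single stage, and the saddle point has a single imaginary frequency of 405i cm-1. The bond to bromine starts with C8-Br7 measuring 1.95 Å at the reactant end of the path. In the optimised saddle point one finds C8-Br7 measuring 2.53 Å at the transition state. On that distance, the forecast of 2.50 Å for C8-Br7 was 0.03 Å too short, which counts as a hit. The other contact in the same structure is Cl1-C8 measuring 2.39 Å, to be set beside Cl1-C8 measuring 1.80 Å at the product end of the path. The blind forecast of 2.40 Å for Cl1-C8 at the transition state was 0.01 Å too long, which counts as a hit.

Distances alone do not say how much bonding is present, and a convention is needed for that: by bond order is meant the Wiberg bond order in the IAO basis, by charge the IAO charge, at B3LYP-D3(BJ)/ma-def2-SVP (with p functions on hydrogen). With it, the saddle point shows a Cl1-C8 bond order of 0.43 at the transition state and a C8-Br7 bond order of 0.48. Expressed as progress, Cl1-C8 has covered 42% of the way to its product bond order, while C8-Br7 has covered 53% of the way to its product bond order. The calculation also states that on average the two forming and breaking bonds stand at 48% of their change in bond order. Regarding the place of the saddle point along the path, the blind forecast that the transition state would be central holds: the transition state is central.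

The charges describe the same structure from another side. Chlorine begins as Cl1 with a charge of -0.96 e at the reactant end of the path and appears as Cl1 with a charge of -0.62 e at the transition state. Bromine goes from Br7 with a charge of -0.05 e at the reactant end of the path to Br7 with a charge of -0.59 e at the transition state. Counted by fragment, partner A has given up 0.38 e of charge at the transition state.

Energies come next, and their convention has to be fixed beforehand: unless something else is named, an energy here is an enthalpy at ωB97M-V/def2-TZVP on geometries from B3LYP-D3(BJ)/ma-def2-SVP (with p functions on hydrogen) in a conductor-like polarizable continuum model of acetonitrile, and a barrier is counted from the separated molecules; the geometries were optimised in that medium too. A decomposition of the climb is available in electronic energy. Here the electronic distortion energy of partner B at B3LYP-D3(BJ)/ma-def2-SVP (with p functions on hydrogen) in a conductor-like polarizable continuum model of acetonitrile, 35.7 kcal/mol, is larger than that of partner A, 0.0 kcal/mol. Against this cost stands an electronic interaction energy of -12.3 kcal/mol between the two distorted partners at the transition state at B3LYP-D3(BJ)/ma-def2-SVP (with p functions on hydrogen) in a conductor-like polarizable continuum model of acetonitrile. The medium enters as well: going from the gas phase to a conductor-like polarizable continuum model of acetonitrile at B3LYP-D3(BJ)/ma-def2-SVP (with p functions on hydrogen), both on the geometries optimised in a conductor-like polarizable continuum model of acetonitrile, in electronic energy, raises the barrier, counted from the separated molecules, by 26.0 kcal/mol. For the overall balance of the exchange the calculation yields a reaction energy of -6.0 kcal/mol in enthalpy between the separate, relaxed molecules of the two sides at ωB97M-V/def2-TZVP//B3LYP-D3(BJ)/ma-def2-SVP (with p functions on hydrogen) in a conductor-like polarizable continuum model of acetonitrile. At this level, and counted in this way, the exchange is more exothermic than the forecaster assumed.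

The barrier itself depends on the functional applied to the fixed geometries, and two other values give a sense of the spread. One is a barrier of 19.1 kcal/mol in enthalpy above the separated molecules at B3LYP-D3(BJ)/def2-TZVP//B3LYP-D3(BJ)/ma-def2-SVP (with p functions on hydrogen) in a conductor-like polarizable continuum model of acetonitrile. Another is a barrier of 27.5 kcal/mol in enthalpy above the separated molecules at ωB97X-D/def2-TZVP//B3LYP-D3(BJ)/ma-def2-SVP (with p functions on hydrogen) in a conductor-like polarizable continuum model of acetonitrile. The remaining value is a barrier of 24.7 kcal/mol in enthalpy above the separated molecules at ωB97M-V/def2-TZVP//B3LYP-D3(BJ)/ma-def2-SVP (with p functions on hydrogen) in a conductor-like polarizable continuum model of acetonitrile. For this quantity, the blind forecast of 24.0 kcal/mol for the barrier in enthalpy above the separated molecules at ωB97M-V/def2-TZVP//B3LYP-D3(BJ)/ma-def2-SVP (with p functions on hydrogen) in a conductor-like polarizable continuum model of acetonitrile was 0.7 kcal/mol too low, which counts as a hit.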